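In `C1CC1[N+:4](=[CH2:1])[O-:8]`, N4 carries a cyclopropyl ring, O8 with its negative formal charge, and a double bond to the methylene carbon C1. In `FC(F)[C:6]#[CH:7]`, C6 of the triple bond carries a difluoromethyl group, and C7 carries only a hydrogen.

The whole step is drawn as `C1CC1[N+:4](=[CH2:1])[O-:8].FC(F)[C:6]#[CH:7]>>FC(F)[C:6]1=[CH:7][O:8][N:4](C2CC2)[CH2:1]1`.

As drawn, from left to right, this step is a 1,3-dipolar cycloaddition of a nitrone to an alkyne.

What changes in the drawing? C1-C6 and O8-C7 form, C1-N4 drops to a single bond, and C6-C7 drops to a double bond. C1 ends up joined to C6 and O8 to C7, so a ring of five atoms closes.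

How high is the barrier of this step, and which number deserves that name? Energies are given in electronic energy at ωB97M-V/def2-TZVP//B3LYP-D3(BJ)/def2-SVP in the gas phase, unless something else is named, and a barrier is counted from the separated molecules. On that footing, the calculation finds a barrier of 9.7 kcal/mol in electronic energy above the separated molecules at ωB97M-V/def2-TZVP//B3LYP-D3(BJ)/def2-SVP in the gas phase.

What happens to this number when the kind of energy changes? Zero-point energy is the vibrational energy that a molecule keeps even in its ground state. With that term included, the saddle point stands at a barrier of 10.9 kcal/mol in electronic energy with zero-point energy above the separated molecules at ωB97M-V/def2-TZVP//B3LYP-D3(BJ)/def2-SVP in the gas phase. Enthalpy comes next, with a barrier of 10.5 kcal/mol in enthalpy above the separated molecules at ωB97M-V/def2-TZVP//B3LYP-D3(BJ)/def2-SVP in the gas phase. The step then shows a barrier of 22.5 kcal/mol in free energy (harmonic, 1 atm) above the separated molecules at ωB97M-V/def2-TZVP//B3LYP-D3(BJ)/def2-SVP in the gas phase. Treating the low modes differently brings a barrier of 23.7 kcal/mol in free energy (low modes after Grimme, 1 atm) above the separated molecules at ωB97M-V/def2-TZVP//B3LYP-D3(BJ)/def2-SVP in the gas phase.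

The standard state is the remaining choice. In the harmonic treatment, the step shows a barrier of 20.6 kcal/mol in free energy (harmonic, 1 M) above the separated molecules at ωB97M-V/def2-TZVP//B3LYP-D3(BJ)/def2-SVP in the gas phase. With the low modes treated as before, the step shows a barrier of 21.8 kcal/mol in free energy (low modes after Grimme, 1 M) above the separated molecules at ωB97M-V/def2-TZVP//B3LYP-D3(BJ)/def2-SVP in the gas phase.

Does the answer also depend on the functional and basis set, with the geometries left untouched? Keeping the structures of the saddle point and of the minima on both sides as B3LYP-D3(BJ)/def2-SVP gave them, the barrier in electronic energy above the separated molecules in the gas phase is 5.1 kcal/mol at B3LYP-D3(BJ)/def2-SVP, 4.6 kcal/mol at B3LYP-D3(BJ)/6-31G(d), 10.7 kcal/mol at M06-2X/def2-TZVP and 9.7 kcal/mol at ωB97M-V/def2-TZVP. Two of these values can be set against the level of the geometries. In electronic energy in the gas phase, the change from B3LYP-D3(BJ)/def2-SVP to B3LYP-D3(BJ)/6-31G(d)//B3LYP-D3(BJ)/def2-SVP moves the barrier, counted from the separated molecules, by 0.5 kcal/mol, which counts as about the same. On the same footing, in electronic energy in the gas phase, the change from B3LYP-D3(BJ)/def2-SVP to M06-2X/def2-TZVP//B3LYP-D3(BJ)/def2-SVP raises the barrier, counted from the separated molecules, by 5.6 kcal/mol.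

Where does the step lead? It ends at `FC(F)[C:6]1=[CH:7][O:8][N:4](C2CC2)[CH2:1]1`, with the cyclopropyl ring on N4 and the difluoromethyl group on C6.

The path shows a -44.9 kcal/mol reaction energy in electronic energy between the minima at the two ends of the path at B3LYP-D3(BJ)/def2-SVP in the gas phase.

The path closes with a -47.1 kcal/mol reaction energy in electronic energy between the minima at the two ends of the path at ωB97M-V/def2-TZVP//B3LYP-D3(BJ)/def2-SVP in the gas phase.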